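`[CoH:5]<-1(<-[C-:3]#[O+])(<-[CH:6](=[CH2:4]1)COc1ccc2c(c1)C(C=CC2=O)=O)(<-[C-]#[O+])<-[P:1](c1ccccc1)(C)C`

Our organic partner is the allyl ether of a naphthoquinone, and its terminal alkene, C4 and C6, sits side-on on Co5, which also carries the hydride H5. On the whiteboard we sketch the whole step, from the cobalt hydride complex to its alkyl: `[CoH:5]<-1(<-[C-:3]#[O+])(<-[CH:6](=[CH2:4]1)COc1ccc2c(c1)C(C=CC2=O)=O)(<-[C-]#[O+])<-[P:1](c1ccccc1)(C)C>>[Co:5](<-[C-:3]#[O+])(<-[C-]#[O+])([CH2:4][CH2:6]COc1ccc2C(=O)C=CC(=O)c2c1)<-[P:1](C)(c1ccccc1)C`. At the start Co5 bears dimethylphenylphosphine and two carbon monoxide ligands. The step is a hydride shift from cobalt to the inner carbon of a bound alkene. C6-H5 forms, and Co5-H5 and Co5-C6 pass into an agostic contact. The source of the energies and geometries is a neural network potential, OrbMol v2; OrbMol v2 aims to copy ωB97M-V/def2-TZVPD, and a small network trained at this level on like steps corrected energies and geometries alike. At the start P1 stands beside H5 on Co5, and at the end it still stands beside H5. At the start the alkene lies across the line from Co5 to H5, so its turn is part of the climb.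

The forecaster was given the structures, the type of step, the method and a remark on the start, but no number. The forecaster read the start as a crowded, saturated hydride in which the carbonyls drew electron density away, leaving H5 only moderately hydridic, while the phosphine enriched the metal and held the alkene more firmly. It judged that the alkene had to turn before C6 could reach H5, and reasoned that this turn was paid for on the way up, on top of the intrinsically modest cost of hydride migration on a late first-row metal. It also expected a little extra strain as the alkene and its side chain moved past the phosphine, though it judged the naphthoquinone remote enough to avoid a severe clash. For the end, it reasoned that the unsaturated alkyl recovered some stabilisation through a weak agostic contact, and that the new C6-H5 and Co5-C4 bonds almost offset the lost Co5-H5 bond and the alkene's pi bond and back-bonding, leaving the step mildly uphill. It pictured the saddle point as a compact cyclic arrangement, slightly late, and reasoned that hydrogen transfer on cobalt kept strong metal contact there, with Co5-H5 moderately stretched and C6-H5 still long.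

Now we turn to the calculation. The zero is the starting form, in gas-phase electronic energy. We write a 9.3 kcal/mol barrier on the board. A single starting conformer stands behind the barrier. The guess of 13.0 kcal/mol for the barrier lay 3.7 kcal/mol too high. The end lies 1.6 kcal/mol above the start, and we note 7.7 kcal/mol for the reverse step beside it. The guess of 3.0 kcal/mol for end minus start lay 1.4 kcal/mol too high.

Where is the migrating hydrogen at the top? C6-H5 passes from 1.63 Å at the top to 1.16 Å at the finish. The guess for C6-H5 at the transition state, 1.60 Å, came out 0.03 Å too short. At the top Co5-H5 comes to 1.49 Å; it is 1.47 Å at the outset and 1.77 Å at the finish. The guess for Co5-H5 at the saddle, 1.54 Å, was 0.05 Å too long. Co5-C6 stands at 2.13 Å at the top, against 2.05 Å at the outset and 2.23 Å at the finish. C6-C4 is 1.40 Å at the outset, 1.40 Å at the top and 1.50 Å at the finish. The angle C4-Co5-H5 measures 88° at the top. Look now at C4, the carbon that keeps the metal: Co5-C4 goes from 2.06 Å at the top to 1.95 Å at the finish. Around the metal we check the phosphine: at the outset Co5-P1 is 2.16 Å, at the top 2.21 Å, at the finish 2.24 Å. For the carbonyl carbon C3 we write this: Co5-C3 comes to 1.76 Å at the top, against 1.81 Å at the outset and 1.74 Å at the finish. Though it is not drawn, at the end H5 and C6 are still held by Co5, an agostic contact.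

Let us put the fine print along the bottom of the board. The complex was treated as a singlet at all three points. Electronic energies contain no zero-point energy, and a hydrogen moves in this step. Forms with the ligands rearranged were not computed. No other reactive group of the molecule was tried. The calculation did not choose which carbon ends on cobalt; the drawing set it.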